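`F[C:5]([CH:4]=[CH2:2])=[CH2:3].O=C1N(C2CC2)C(=O)[CH:9]=[CH:7]1`

Look at the ring of atoms in which the bonds change: C2, C4, C5, C3, C9 and C7. At the saddle point these reacting atoms form a ring of six, and its shape is endo. Where do the six come from? Four belong to the diene `F[C:5]([CH:4]=[CH2:2])=[CH2:3]`, which carries a fluorine on C5. The other two, C7 and C9, are the ring alkene carbons of `O=C1N(C2CC2)C(=O)[CH:9]=[CH:7]1`, an imide whose nitrogen bears a cyclopropyl group.

Now read the step off the drawn structures. C2-C7 forms and C3-C9 forms, one new bond at each end of the diene. C2-C4 drops to a single bond, and C5-C3 drops to a single bond as well. C4-C5 rises to a double bond, with the fluorine still on C5. C7-C9 drops to a single bond. What comes out is `O=C1N(C2CC2)C(=O)[C@H:9]2[CH2:3][C:5](F)=[CH:4][CH2:2][C@@H:7]12`, where a new ring of six carbons shares the bond between C7 and C9 with the imide ring.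

You need a convention before any energy is named, and here it is: what follows is electronic energy at B3LYP-D3(BJ)/def2-SVP in the gas phase wherever nothing else is named, with each barrier counted from the separated molecules. The saddle point and the minima on both sides were optimised at B3LYP-D3(BJ)/def2-SVP; each other level is a single point on those structures.

So what is open? How high is the barrier at the level of the geometries? What does the same saddle point give once the basis set is exchanged, and what once the functional is exchanged? And by how much does each number differ from the first?

Take the barriers in turn. For the level of the geometries, the calculation finds a barrier in electronic energy above the separated molecules at B3LYP-D3(BJ)/def2-SVP in the gas phase that comes to 5.6 kcal/mol. Keep the functional and exchange the basis set, and you get a barrier in electronic energy above the separated molecules at B3LYP-D3(BJ)/def2-TZVP//B3LYP-D3(BJ)/def2-SVP in the gas phase that comes to 10.4 kcal/mol. Keep the basis set and exchange the functional, and you have a barrier in electronic energy above the separated molecules at PBE0-D3(BJ)/def2-SVP//B3LYP-D3(BJ)/def2-SVP in the gas phase that comes to 4.1 kcal/mol.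

The reaction energies come in the same order. You begin with a reaction energy in electronic energy between the separate, relaxed molecules of the two sides at B3LYP-D3(BJ)/def2-SVP in the gas phase that comes to -49.7 kcal/mol. Next stands a reaction energy in electronic energy between the separate, relaxed molecules of the two sides at B3LYP-D3(BJ)/def2-TZVP//B3LYP-D3(BJ)/def2-SVP in the gas phase that comes to -41.7 kcal/mol. Then comes a reaction energy in electronic energy between the separate, relaxed molecules of the two sides at PBE0-D3(BJ)/def2-SVP//B3LYP-D3(BJ)/def2-SVP in the gas phase that comes to -60.2 kcal/mol.

Now the shifts of the barrier. For the other basis set: set against B3LYP-D3(BJ)/def2-SVP, B3LYP-D3(BJ)/def2-TZVP//B3LYP-D3(BJ)/def2-SVP raises the barrier, counted from the separated molecules, by 4.7 kcal/mol, both in electronic energy in the gas phase. For the other functional: set against B3LYP-D3(BJ)/def2-SVP, PBE0-D3(BJ)/def2-SVP//B3LYP-D3(BJ)/def2-SVP lowers the barrier, counted from the separated molecules, by 1.6 kcal/mol, both in electronic energy in the gas phase.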